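Here is the step, `CC(=O)[C:6](/[CH:2]=[CH:3]\[CH:9]=[CH2:8])=[O:4]>>CC(=O)[C:6]1=[CH:2][CH:3]=[CH:9][CH2:8][O:4]1`: what barrier does it have in two kinds of calculation, and what do I allow for on a next step of its class?

Let us read the drawn structures, beginning with the groups on the reacting atoms. C6 is a ketone carbon: it bears the carbonyl oxygen O4, and its other two neighbours are C2 and the carbonyl carbon of an acetyl group. As drawn, from left to right, this step is a 6 pi electrocyclic ring closure.

None of the bonds of the acetyl group changes, and the bond that ties it to C6 stays as it is. From C6 the chain runs through C2, C3 and C9 to C8. C2 and C3 each bear one hydrogen and are joined by a double bond, with C6 and C9 on the same side of it. C9 also bears one hydrogen and is double-bonded to C8, a terminal methylene carbon. The reactant therefore holds three double bonds in a row, O4 to C6, C2 to C3 and C9 to C8, linked by the single bonds C2-C6 and C3-C9. The acetyl group on C6 is the one group beyond hydrogen on these six atoms.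

One new bond appears: C8-O4 forms, joining the two ends of that row. C6-O4 drops to a single bond, and so do C3-C2 and C8-C9. C2-C6 rises to a double bond, and C9-C3 rises to a double bond. The product, `CC(=O)[C:6]1=[CH:2][CH:3]=[CH:9][CH2:8][O:4]1`, has a new six-membered ring of five carbons and O4: O4 now bears C6 and C8, C8 is a ring methylene, and C6 carries the acetyl group beside its new double bond to C2.

Geometries from B3LYP-D3(BJ)/def2-SVP; on them electronic energies in the gas phase, barriers from the reactant at its lowest located minimum. -0.9 kcal/mol: by so much this step's barrier moves from M06-2X/def2-TZVP, 21.6 kcal/mol, to ωB97M-V/def2-TZVP, 20.7 kcal/mol. The class's own record, 171 steps computed alike: a median move of -0.4 kcal/mol, eight of ten from -1.0 kcal/mol to +0.2 kcal/mol: this step lies inside that span. A small median move, -0.4 kcal/mol: on a next step of this class computed alike allow for 0.6 kcal/mol around the barrier at M06-2X/def2-TZVP with the median added: so near the sum came to the barrier at ωB97M-V/def2-TZVP in eight of ten or more of these steps. For this step the sum is 21.2 kcal/mol and the barrier at ωB97M-V/def2-TZVP 20.7 kcal/mol: 0.5 kcal/mol apart, within the allowance.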